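The step as drawn is `CCS[C@H]1C[C@@H:3]2[CH:4]=[N:8][C@@:2]1(C)[N:6]=[N:7]2>>CCS[C@H]1C[CH:3]=[CH:4][N:8]=[C:2]1C.[N:7]#[N:6]`, with a methyl group on C2 and a hydrogen on C3. The step drawn here, read from left to right, is a retro-Diels-Alder loss of dinitrogen from the bicyclic adduct of an azine and an alkene.

How is the reactant built? C2 and C3 are its two bridgeheads, joined by three bridges of two atoms each. One bridge is N6 and N7, linked by a double bond. A second is C4 and N8, also linked by a double bond, with C4 bearing one hydrogen. The third is saturated: a methylene group stands next to C3, and next to C2 stands a ring carbon that bears a hydrogen and the ethylthio group.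

Which bonds break? There are two, C2-N6 and N7-C3. N6 and N7 leave as one molecule of dinitrogen, in which N6-N7 rises to a triple bond.

What is new in the six-membered ring that remains? C2-N8 rises to a double bond, C3-C4 rises to a double bond, and C4-N8 drops to a single bond. C3 and C4 each bear one hydrogen on the new carbon-carbon double bond, and C2 bears its methyl group on the new carbon-nitrogen double bond.

Electronic energies in the gas phase, barriers from the reactant at its lowest located minimum; both levels on geometries from B3LYP-D3(BJ)/def2-SVP. This step's barrier is 8.6 kcal/mol at B3LYP-D3(BJ)/def2-SVP and 12.1 kcal/mol at ωB97M-V/def2-TZVP: it moves by +3.5 kcal/mol. The class's own record, 376 steps computed alike: a median move of +3.3 kcal/mol, eight of ten from +2.8 kcal/mol to +3.8 kcal/mol: this step lies inside that span. For a next step computed alike expect the barrier at ωB97M-V/def2-TZVP within 0.5 kcal/mol of its barrier at B3LYP-D3(BJ)/def2-SVP plus the class's median: of the steps counted, eight of ten or more bear that out. Left as it stands, this step's 8.6 kcal/mol at B3LYP-D3(BJ)/def2-SVP lies 3.5 kcal/mol from its barrier at ωB97M-V/def2-TZVP; adding the median gives 11.9 kcal/mol and leaves 0.2 kcal/mol: within the allowance. This step is one of the 376 steps counted.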